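`CC(=O)OC[C:5](=[O:6])[CH2:2][SiH:9](C)C`

Start with what you can read off the drawing. C5 is a carbonyl carbon, double-bonded to O6. On one side it carries an acetoxymethyl group, and on the other the methylene carbon C2. C2 holds the silyl group through Si9, and Si9 bears two methyl groups and one hydrogen. You can write the step as `CC(=O)OC[C:5](=[O:6])[CH2:2][SiH:9](C)C>>CC(=O)OC[C:5]([O:6][SiH:9](C)C)=[CH2:2]`. The step drawn here, read from left to right, is a 1,3-shift of a silyl group from carbon to oxygen. Compare the two sides and you can name the changes: Si9-O6 forms and Si9-C2 breaks, while C2-C5 rises to a double bond and C5-O6 drops to a single bond.

What should you make of that from the structures alone? One would expect silicon to take on an expanded coordination sphere, with Si9 bound to C2 and O6 at once. The forecaster reasoned that O6 would donate to an electrophilic silicon, so Si9-O6 should change before Si9-C2. The forecaster expected no intermediate, so the path should run in one stage. It judged that the transition state should sit near the middle of the path. The forecaster thought the small groups on Si9 would leave room for this arrangement. The barrier should then stand at the lower end of what an uncatalysed shift demands.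

Now let us walk along the path, and you should note two conventions. Throughout, energies are given in electronic energy at B3LYP-D3(BJ)/def2-SVP in the gas phase, unless something else is named, and a barrier is counted from the minimum at the reactant end of the path. For the bonds, charges are IAO charges and bond orders are Wiberg bond orders in the IAO basis.

Look at Si9 and its two partners, O6 and C2: 25% into the stretch of the path in which the bonds change, the electronic energy at B3LYP-D3(BJ)/def2-SVP in the gas phase stands at 24.7 kcal/mol above the minimum at the reactant end of the path; Si9-O6 is 2.23 Å long (bond order 0.17), Si9-C2 is 2.04 Å long (0.70).

Where does the transition state lie? The transition state comes at 54% of the stretch of the path in which the bonds change. The blind forecast that the transition state would be central holds: judged by how far the bond changes have come at the transition state, 54% on average (under 40% early, over 60% late), the transition state is central; the per cent of the stretch says where it lies on the way, which is another measure.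

How high is the top of the climb? The calculation gives a 30.6 kcal/mol barrier in electronic energy above the minimum at the reactant end of the path at ωB97M-V/def2-TZVP//B3LYP-D3(BJ)/def2-SVP in the gas phase. Beside it stands a 35.4 kcal/mol barrier in electronic energy above the minimum at the reactant end of the path at B3LYP-D3(BJ)/def2-SVP in the gas phase. The blind forecast of 28.0 kcal/mol for the barrier in electronic energy above the minimum at the reactant end of the path at B3LYP-D3(BJ)/def2-SVP in the gas phase was 7.4 kcal/mol too low.

How many stages does the path have? The blind forecast that the path would run in one stage holds: the path has a single stage.

What about the two bonds at Si9? Si9-C2 and Si9-O6 are about equally far along at the transition state. Across the stretch, Si9-O6 is half changed at 52% of the stretch of the path in which the bonds change, and Si9-C2 is half changed at 51% of that stretch. Turning to the sequence of these bonds, the blind forecast that Si9-O6 would change before Si9-C2 along the path stays open: the calculation does not settle it.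

Stay with Si9-O6 and Si9-C2 as the path goes on: 75% into the stretch of the path in which the bonds change, the electronic energy at B3LYP-D3(BJ)/def2-SVP in the gas phase stands at 28.3 kcal/mol above the minimum at the reactant end of the path; Si9-O6 is 1.87 Å long (bond order 0.58), Si9-C2 is 2.50 Å long (0.13). At 75% of that stretch the path is not yet at its end: the energy there lies 34.5 kcal/mol above the minimum at the product end of the path. Overall, the step has a reaction energy in electronic energy between the minima at the two ends of the path at B3LYP-D3(BJ)/def2-SVP in the gas phase that comes to -6.2 kcal/mol.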